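Question: for the rearrangement `N[C:4]1([NH2:5])[O:9][C@@H:3]1O>>N[C:4](=[O:9])[C@H:3](O)[NH2:5]`, which bonds change, how far has each come at the saddle point, and how high is the barrier in each direction?

The reacting atoms C3, C4, N5 and O9 form a ring of four atoms at the transition state. In the reactant `N[C:4]1([NH2:5])[O:9][C@@H:3]1O`, C3, C4 and O9 make up a three-membered ring. C4 carries two amino groups, one of them N5, and C3 carries a hydroxyl group and a hydrogen. In the product `N[C:4](=[O:9])[C@@H:3]([NH2:5])O` that ring is gone, O9 is the oxygen of an amide group on C4, and N5 sits on C3 next to the hydroxyl group. So C4-N5 breaks, C3-O9 breaks, C3-N5 forms, and C4-O9 rises to a double bond. The amino group changes its carbon, and the ring oxygen stays with C4 alone. What remains open is the look of the saddle point: how long are the three forming and breaking bonds there, and which of them has changed furthest?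

The energies are electronic energies at B3LYP-D3/TZVP in the gas phase, each side as the set optimised it: the energies and the saddle point come from the RGD1 data set, which assigned the saddle point to this reaction with a trained classifier and reports no path followed from it at a DFT level. Ours are the bond orders (Wiberg, IAO basis) and the IAO charges, at B3LYP-D3(BJ)/def2-SVP on the set's geometries. The set lists the step the other way round, so the barrier at the set's level is counted from the set's energies of the saddle point and of the side told here as the reactant.

The optimised saddle point has C4-N5 at 1.51 Å and C3-O9 at 2.28 Å and C3-N5 at 2.10 Å at the transition state. How do the two breaking bonds compare in bond order? Here the bond order of C3-O9 at the transition state, 0.21, is smaller than that of C4-N5, 0.81. Counted as shares of each bond's own change, C3-O9 has made 83% of its change in bond order at the transition state, and C4-N5 has made 25% of its change in bond order. For the pair of breaking bonds, at the transition state, C4-N5 is less advanced than C3-O9. For the new bond to nitrogen, C3-N5 has made 35% of its change in bond order at the transition state, and at the transition state, C3-N5 is less advanced than C3-O9. The bond that keeps O9 on C4 appears as C4-O9 with a bond order of 1.26 at the transition state. Which side does the saddle point look like? Over the set of bonds, the three forming and breaking bonds have made 48% of their change in bond order on average, and the transition state is central.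

Now the energies. The calculation gives a barrier above the reactant that comes to 38.5 kcal/mol. Setting the two sides against each other yields a reaction energy that comes to -39.9 kcal/mol. The back reaction faces a 78.4 kcal/mol reverse barrier above the product.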